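What is "the barrier" of this step, when one saddle point can be quoted as so many numbers?

Look first at the drawing. In the diene `[CH2:2]=[CH:3][C:4](=[CH2:9])c1ccc(F)cc1` a fluorinated phenyl ring sits on C4, with the fluorine para to that bond. C3 next to it bears only hydrogen, and C2 and C9 are bare methylene ends. The partner `[CH2:1]=[CH2:6]`, ethylene, carries no group on C1 or C6. C2-C1 and C9-C6 form, closing a six-membered ring. C3-C4 rises to a double bond, while C2-C3, C4-C9 and C1-C6 each drop to a single bond.

The step drawn here, read from left to right, is a Diels-Alder reaction.

From these structures the forecaster reasoned that ethylene offered no substituent to polarise the step. The aryl group on C4 should raise the diene's highest occupied orbital slightly, and that should put the barrier a little under that of the parent diene. The forecaster reasoned that trading two pi bonds for two new single bonds would be strongly downhill. The lost diene conjugation should temper that, and the aryl group should change the parent reaction energy only slightly.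

Now for numbers, with one convention first: unless something else is named, an energy here is an electronic energy at ωB97M-V/def2-TZVP on geometries from B3LYP-D3(BJ)/def2-SVP in the gas phase, and a barrier is counted from the separated molecules. The calculation finds a barrier of 20.6 kcal/mol in electronic energy above the separated molecules at ωB97M-V/def2-TZVP//B3LYP-D3(BJ)/def2-SVP in the gas phase. The blind forecast of 22.0 kcal/mol for the barrier in electronic energy above the separated molecules at ωB97M-V/def2-TZVP//B3LYP-D3(BJ)/def2-SVP in the gas phase lies 1.4 kcal/mol over the calculated value and counts as a hit. Across the whole step the computed result is a -48.8 kcal/mol reaction energy in electronic energy between the separate, relaxed molecules of the two sides at ωB97M-V/def2-TZVP//B3LYP-D3(BJ)/def2-SVP in the gas phase. The blind forecast of -40.0 kcal/mol for the reaction energy in electronic energy between the separate, relaxed molecules of the two sides at ωB97M-V/def2-TZVP//B3LYP-D3(BJ)/def2-SVP in the gas phase lies 8.8 kcal/mol over the calculated value.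

So far we have one number for the climb, and it is the bare electronic one. Let us keep the saddle point and change the kind of energy, one stop at a time. The first stop is a barrier of 22.8 kcal/mol in electronic energy with zero-point energy above the separated molecules at ωB97M-V/def2-TZVP//B3LYP-D3(BJ)/def2-SVP in the gas phase. Next comes a barrier of 21.6 kcal/mol in enthalpy above the separated molecules at ωB97M-V/def2-TZVP//B3LYP-D3(BJ)/def2-SVP in the gas phase. Then we reach a barrier of 34.1 kcal/mol in free energy (harmonic, 1 atm) above the separated molecules at ωB97M-V/def2-TZVP//B3LYP-D3(BJ)/def2-SVP in the gas phase. Its counterpart with the other treatment of the vibrations is a barrier of 34.5 kcal/mol in free energy (low modes after Grimme, 1 atm) above the separated molecules at ωB97M-V/def2-TZVP//B3LYP-D3(BJ)/def2-SVP in the gas phase.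

One more choice remains. The standard state of a free energy for dissolved molecules is the fixed reference concentration at which every species is counted. On that footing the calculation has a barrier of 32.2 kcal/mol in free energy (harmonic, 1 M) above the separated molecules at ωB97M-V/def2-TZVP//B3LYP-D3(BJ)/def2-SVP in the gas phase. The matching figure is a barrier of 32.6 kcal/mol in free energy (low modes after Grimme, 1 M) above the separated molecules at ωB97M-V/def2-TZVP//B3LYP-D3(BJ)/def2-SVP in the gas phase. The same walk can be made at the level of the geometry itself. There, going from electronic energy to free energy (harmonic, 1 M) at B3LYP-D3(BJ)/def2-SVP in the gas phase raises the barrier, counted from the separated molecules, by 11.6 kcal/mol.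

Last, hold the structures fixed and change only the method. On the geometries optimised at B3LYP-D3(BJ)/def2-SVP, the saddle point's and those of the minima on both sides, the barrier in electronic energy above the separated molecules in the gas phase comes to 14.0 kcal/mol at B3LYP-D3(BJ)/def2-SVP, 14.1 kcal/mol at PBE0-D3(BJ)/def2-TZVP, 18.2 kcal/mol at ωB97X-D/def2-SVP, 20.8 kcal/mol at ωB97X-D/def2-TZVP and 20.6 kcal/mol at ωB97M-V/def2-TZVP. Take the comparisons one at a time against the geometry's own level. First, in electronic energy in the gas phase, the change from B3LYP-D3(BJ)/def2-SVP to PBE0-D3(BJ)/def2-TZVP//B3LYP-D3(BJ)/def2-SVP moves the barrier, counted from the separated molecules, by 0.1 kcal/mol, which counts as about the same. Likewise, in electronic energy in the gas phase, the change from B3LYP-D3(BJ)/def2-SVP to ωB97X-D/def2-SVP//B3LYP-D3(BJ)/def2-SVP raises the barrier, counted from the separated molecules, by 4.2 kcal/mol. And finally, in electronic energy in the gas phase, the change from B3LYP-D3(BJ)/def2-SVP to ωB97X-D/def2-TZVP//B3LYP-D3(BJ)/def2-SVP raises the barrier, counted from the separated molecules, by 6.8 kcal/mol.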